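For the step `CC[N:9]=[N+:6]=[N-:4].COC[C:7](C)=[CH2:1]>>CC[N:9]1[N:6]=[N:4][CH2:1][C@@:7]1(C)COC`, how high is the barrier, what are the lengths of the two forming bonds at the transition state, and what kind of transition state is it?

The forecaster had the structures, the bonds that change, the level and the medium in front of it, and no number of the calculation. The step drawn here, read from left to right, is a 1,3-dipolar cycloaddition of an azide to an alkene. Partner A is `CC[N:9]=[N+:6]=[N-:4]`, which bears N4, N6 and N9, and partner B is `[CH2:1]=[C:7](C)COC`, which bears C1 and C7. In the drawing, N9 carries the ethyl group and N4 is the terminal nitrogen, with N6 between them. C7 carries a methyl group and a methoxymethyl group, and C1 is the methylene end of the double bond. Two bonds form, N9-C7 and N4-C1, and a five-membered ring closes.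

The forecaster reasoned that the azide would have to bend and that both partners would give up translational and rotational freedom. It expected the two groups on C7 to raise the cost of the bond to that carbon. The barrier should carry all of these costs. The forecaster mistook N4 for the nucleophilic end (in an azide that is the substituted nitrogen, here N9) and saw C1 as an open methylene, which in its view should bring N4-C1 close at the transition state. It expected N9-C7 to stay the longer distance, since N9 and C7 would both be substituted centres. The forecaster reasoned that C7 could bear positive character and that this bond would lag for that reason too. The forecaster concluded that both forming bonds would still be long compared with those of the final ring and that the bending would be partway done. It pictured a central transition state.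

Now the calculation, and with it the shape of the path. The path runs in one stage, and the saddle point has a single imaginary frequency of 368i cm-1.

Next comes the height of the climb. The setting, unless another is named: free energy (harmonic, 1 M), ωB97M-V/def2-TZVP//B3LYP-D3(BJ)/def2-SVP, the gas phase, with a barrier measured from the complex of the two partners. Split at the saddle point, the 21.1 kcal/mol of electronic energy to distort partner A, the 8.4 kcal/mol of electronic energy to distort partner B and the electronic interaction energy of -18.5 kcal/mol between them add up to the barrier of 11.0 kcal/mol in electronic energy above the separated molecules at B3LYP-D3(BJ)/def2-SVP in the gas phase. From the complex of the two partners, the calculation gives a barrier of 27.1 kcal/mol above the complex of the two partners, in free energy (harmonic, 1 M) at ωB97M-V/def2-TZVP//B3LYP-D3(BJ)/def2-SVP in the gas phase. The blind forecast of 27.0 kcal/mol for the barrier in free energy (harmonic, 1 M) above the complex of the two partners at ωB97M-V/def2-TZVP//B3LYP-D3(BJ)/def2-SVP in the gas phase proved 0.1 kcal/mol too low, which counts as a hit. The step as a whole has a reaction energy that comes to -19.1 kcal/mol between the minima at the two ends of the path, in free energy (harmonic, 1 M) at ωB97M-V/def2-TZVP//B3LYP-D3(BJ)/def2-SVP in the gas phase. On the side of the frontier orbitals, the gap from the HOMO of partner A to the LUMO of partner B at B3LYP-D3(BJ)/def2-SVP, 7.3 eV, is larger than the gap from the HOMO of partner B to the LUMO of partner A at B3LYP-D3(BJ)/def2-SVP, 6.1 eV.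

The geometry of the saddle point comes next. The optimised structure has an N9-C7 distance of 2.18 Å at the transition state. The forecast of 2.40 Å for N9-C7 proved 0.22 Å too long. The second forming bond stands at an N4-C1 distance of 2.12 Å. The forecast of 2.12 Å for N4-C1 proved exactly right, which counts as a hit. The finished ring has an N9-C7 distance of 1.48 Å at the product end of the path and an N4-C1 distance of 1.48 Å.

How far have the bonds come at the saddle point? The bond orders are of Wiberg's kind, in the IAO basis and the charges are IAO charges, at B3LYP-D3(BJ)/def2-SVP. Among the bonds present from the start, the computed structure shows a bond order of 1.45 for N9-N6 at the transition state, a bond order of 2.04 for N6-N4 and a bond order of 1.52 for C7-C1. The two new contacts carry a bond order of 0.29 for N9-C7 and a bond order of 0.38 for N4-C1. The pair has a synchronicity of 0.89 at the transition state. On average the two forming bonds stand at 34% of their change in bond order at the transition state. The blind forecast that the transition state would be central does not hold: this is an early transition state.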